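In `CC(=O)OCC1(C)C[C:1](=[O+:8][O-:7])C1>>CC(=O)OCC1(C)C[C:1]2(C1)[O:8][O:7]2` the bonds at issue lie at C1: C1-O7 forms, and C1-O8 drops to a single bond. The step drawn here, read from left to right, is a closure of a carbonyl oxide to a dioxirane. The reactant is a cyclobutane. C1, one of its four ring carbons, stands between two methylene groups and is drawn with a double bond to O8. O8 carries the formal positive charge and is singly bonded to the terminal O7, which carries the formal negative charge. Across the ring from C1 stands a quaternary carbon bearing a methyl group and a methylene group linked through oxygen to an acetyl group. In the reactant O7 is bonded to O8 alone, and C1 has three neighbours. In the product a three-membered ring of C1, O8 and O7 is new, joined to the cyclobutane at C1 as a spiro centre. C1 now bears two single bonds to oxygen beside its two methylene groups, and O8 and O7 carry no formal charge. On geometries from B3LYP-D3(BJ)/def2-SVP throughout: electronic energies in the gas phase, with barriers from the reactant at its lowest located minimum. The barrier of this step: 21.8 kcal/mol at M06-2X/def2-TZVP; 19.0 kcal/mol at ωB97M-V/def2-TZVP; the move, -2.8 kcal/mol. In its class the 32 steps computed alike have a median move of -2.5 kcal/mol; eight of ten are found in the span from -2.8 kcal/mol to -2.3 kcal/mol: this step lies at the lower edge of that span. On a next step computed alike the M06-2X/def2-TZVP barrier and the class's median together estimate the barrier that ωB97M-V/def2-TZVP would give, allowance 0.3 kcal/mol: in eight of ten cases or more a counted step stayed within the allowance. With nothing added this step's barriers at M06-2X/def2-TZVP and at ωB97M-V/def2-TZVP lie 2.8 kcal/mol apart; the median puts the sum at 19.3 kcal/mol, a distance of 0.3 kcal/mol: within the allowance. This step does not belong to the 32 steps counted.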